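I have a carbonyl oxide and a ring alkene with a bromine on it: which bonds change when they react, and how high is the barrier?

Good question, and we can take it slowly. We begin at the reactant end of the path, with every atom bonded as drawn on the left of this reaction: `[CH2:2]=[O+:8][O-:9].O=C1CC[CH:5]=[C:4]1Br>>O=C1CC[C@@H:5]2[O:9][O:8][CH2:2][C@:4]12Br`. As drawn, from left to right, this step is a 1,3-dipolar cycloaddition of a carbonyl oxide to an alkene.

Take the left side one molecule at a time. The smaller molecule is a chain of three atoms: C2 is a methylene end, double-bonded to O8, and O8 is singly bonded to O9. O8 carries the formal positive charge and O9 the formal negative one. The other molecule is a five-membered ring with a ketone carbonyl, and its double bond joins C4 and C5. C4 carries the bromine and stands next to the carbonyl carbon; C5 carries one hydrogen.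

Now compare the right side. Two bonds form: C2-C4 and O9-C5. C2-O8 drops to a single bond, and C4-C5 drops to a single bond. C2, O8, O9, C5 and C4 now stand in a new ring, fused to the old one at C4 and C5, and the bromine stays on C4.

Two conventions will serve us from here on. The level is B3LYP-D3(BJ)/def2-SVP in the gas phase and the energies are given in electronic energy, unless something else is named; a barrier is counted from the complex of the two partners. Bond orders are Wiberg bond orders in the IAO basis and charges are IAO charges.

Take the pair C2 and C4 and the pair O9 and C5, the atoms of the two new bonds. 2% into the stretch of the path in which the bonds change, the electronic energy at B3LYP-D3(BJ)/def2-SVP in the gas phase stands at 0.7 kcal/mol above the complex of the two partners; C2-C4 is 2.74 Å long (bond order 0.07), O9-C5 is 2.48 Å long (0.10).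

Where does the transition state lie? The transition state comes at 25% of the stretch of the path in which the bonds change. How high is it? The calculation gives a 1.7 kcal/mol barrier in electronic energy above the complex of the two partners at B3LYP-D3(BJ)/def2-SVP in the gas phase. Beside that value stands a 2.9 kcal/mol barrier in electronic energy above the complex of the two partners at ωB97M-V/def2-TZVP//B3LYP-D3(BJ)/def2-SVP in the gas phase. This transition state is exo: the rest of the alkene's ring, the ring that holds C4 and C5, points away from the dipole's middle atom, O8.

How far have the forming bonds come there? The two forming bonds have made 19% of their change in bond order at the transition state, on average: by that measure (under 40% early, over 60% late) it is early; where it lies on the way, in per cent of the stretch, is another measure. Which of the two new bonds has come further at the transition state? O9-C5 and C2-C4 are about equally far along at the transition state.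

Do C2-C4 and O9-C5 change together or one after the other? Along the path O9-C5 and C2-C4 change together. In detail, O9-C5 reaches half of its change at 50% of the stretch of the path in which the bonds change, and C2-C4 reaches half of its change at 55% of that stretch. The path has a single stage.

Now look at C2-C4 and O9-C5 once more. 49% into the stretch of the path in which the bonds change, the electronic energy at B3LYP-D3(BJ)/def2-SVP in the gas phase stands at 2.4 kcal/mol below the complex of the two partners; C2-C4 is 2.20 Å long (bond order 0.43), O9-C5 is 2.01 Å long (0.48). The point at 49% of that stretch is not the path's end: its energy stands 50.8 kcal/mol above the minimum at the product end of the path. The whole step comes to a -53.2 kcal/mol reaction energy in electronic energy between the minima at the two ends of the path at B3LYP-D3(BJ)/def2-SVP in the gas phase.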